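`O=C1O[NH:2][CH2:8][CH2:7][C:3]1=O`

Four atoms make up the ring in which everything happens: N2, C3, C7 and C8. In the starting material `O=C1O[NH:2][CH2:8][CH2:7][C:3]1=O` they already sit next to one another in a six-membered ring that also holds the ring oxygen and the ester carbonyl carbon. N2 carries a hydrogen and is bonded to the ring oxygen and to the methylene C8. C8 is bonded to the second methylene, C7, and C7 is bonded to the ketone carbon C3. What is missing in the drawing is a bond between N2 and C3.

The products are ethylene, `[CH2:7]=[CH2:8]`, and a four-membered ring, `O=C1O[NH:2][C:3]1=O`. Reading one side against the other gives the list of changes. N2-C3 forms. C7-C3 breaks, and C8-N2 breaks as well. C8-C7, drawn single in the starting material, rises to a double bond in the ethylene that leaves. The two methylene groups are pushed out of the ring as one unit, and the nitrogen takes their place on the ketone carbon.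

That leaves several things open. How far has each of the three bonds come at a given point of the path? Where along the path does the top of the hill lie? How high is it? And does the path have one stage or two?

Two conventions are needed for what follows. For the bonds, by bond order is meant the Wiberg bond order in the IAO basis. For the energies, unless something else is named, an energy here is an electronic energy at B3LYP-D3(BJ)/def2-SVP in the gas phase, and a barrier is counted from the minimum at the reactant end of the path.

Start with the overall shape, where the path has a single stage. Now walk along it and look at the four reacting atoms near the middle of the stretch, with an eye on the distance between nitrogen and ketone carbon and on the two bonds that hold the ethylene unit in place. In the calculation, 51% into the stretch of the path in which the bonds change, the electronic energy at B3LYP-D3(BJ)/def2-SVP in the gas phase stands at 63.6 kcal/mol above the minimum at the reactant end of the path; N2-C3 is 1.69 Å long (bond order 0.61), C7-C3 is 1.95 Å long (0.54), C8-N2 is 1.90 Å long (0.59).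

Where does each bond cross its own midpoint? For the new bond, N2-C3 is half changed at 43% of the stretch of the path in which the bonds change. For the two bonds that hold the methylene groups, C7-C3 is half changed at 54% of that stretch, and C8-N2 is half changed at 55% of that stretch.

Next comes the location of the saddle point. According to the computed path, the transition state comes at 60% of that stretch, and judged by how far the bond changes have come, the transition state is late. Comparing the new bond to nitrogen with the old one there, at the transition state, N2-C3 and C8-N2 are about equally far along.

Beyond the top, the thing to look at is how much still ties the ethylene unit to the ring that stays. On the product side of the saddle point, 75% into the stretch of the path in which the bonds change, the electronic energy at B3LYP-D3(BJ)/def2-SVP in the gas phase stands at 59.4 kcal/mol above the minimum at the reactant end of the path; N2-C3 is 1.57 Å long (bond order 0.80), C7-C3 is 2.22 Å long (0.18), C8-N2 is 2.19 Å long (0.13).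

The remaining question is the height of the hill. Along this path the calculation gives a 66.2 kcal/mol barrier in electronic energy above the minimum at the reactant end of the path at B3LYP-D3(BJ)/def2-SVP in the gas phase. A single-point energy on the same geometries yields a 69.2 kcal/mol barrier in electronic energy above the minimum at the reactant end of the path at ωB97M-V/def2-TZVP//B3LYP-D3(BJ)/def2-SVP in the gas phase.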